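On the left of `N#Cc1ccc([C:3]2=[C:7](C#N)[C:2](=[O:5])[C:9](=[O:10])[O:1]2)cc1>>N#Cc1ccc([C:3]([C:7](C#N)=[C:2]=[O:5])=[O:1])cc1.[C-:9]#[O+:10]` stands a five-membered ring of O1, C3, C7, C2 and C9. C3 carries a cyanophenyl group and C7 a cyano group, C2 bears O5 as a ketone oxygen, and C9 bears O10 as a carbonyl oxygen while lying between the ring oxygen O1 and C2. Both ring bonds of C9 break: O1-C9 and C9-C2. C9 leaves with O10, and the right side shows carbon monoxide beside an open chain. As drawn, from left to right, this step is a loss of carbon monoxide from a furan-2,3-dione to an alpha-oxoketene. In the open chain O1-C3 rises to a double bond, C2-C7 rises to a double bond and C7-C3 drops to a single bond, while C3 keeps its cyanophenyl group and C7 its cyano group; in the carbon monoxide C9-O10 rises to a triple bond.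

How high is the barrier of this step, and how far does that number differ from level to level for one set of structures? What does the reaction energy come to at each level?

The saddle point and the minima on both sides were optimised at B3LYP-D3(BJ)/def2-SVP in the gas phase, and each other level is a single point on those geometries. Here the level is B3LYP-D3(BJ)/def2-SVP in the gas phase, energies are told in electronic energy and a barrier is measured from the reactant at its lowest located minimum, save where something else is named. The geometry's own level gives the step a barrier of 31.5 kcal/mol in electronic energy above the reactant at its lowest located minimum at B3LYP-D3(BJ)/def2-SVP in the gas phase. One single point on these structures yields a barrier of 31.1 kcal/mol in electronic energy above the reactant at its lowest located minimum at M06-2X/6-31G(d)//B3LYP-D3(BJ)/def2-SVP in the gas phase. Its companion comes to a barrier of 29.3 kcal/mol in electronic energy above the reactant at its lowest located minimum at M06-2X/def2-TZVP//B3LYP-D3(BJ)/def2-SVP in the gas phase. Next stands a barrier of 34.7 kcal/mol in electronic energy above the reactant at its lowest located minimum at ωB97X-D/def2-SVP//B3LYP-D3(BJ)/def2-SVP in the gas phase. A further single point brings a barrier of 29.8 kcal/mol in electronic energy above the reactant at its lowest located minimum at ωB97X-D/6-311+G(d,p)//B3LYP-D3(BJ)/def2-SVP in the gas phase. The set closes with a barrier of 28.0 kcal/mol in electronic energy above the reactant at its lowest located minimum at ωB97M-V/def2-TZVP//B3LYP-D3(BJ)/def2-SVP in the gas phase.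

Now the two sides of the step. The geometry's own level assigns a reaction energy that comes to 25.8 kcal/mol in electronic energy between the separate, relaxed molecules of the two sides at B3LYP-D3(BJ)/def2-SVP in the gas phase. The single points, in the same sequence, begin with a reaction energy that comes to 21.9 kcal/mol in electronic energy between the separate, relaxed molecules of the two sides at M06-2X/6-31G(d)//B3LYP-D3(BJ)/def2-SVP in the gas phase. Then comes a reaction energy that comes to 16.8 kcal/mol in electronic energy between the separate, relaxed molecules of the two sides at M06-2X/def2-TZVP//B3LYP-D3(BJ)/def2-SVP in the gas phase. The next entry is a reaction energy that comes to 25.1 kcal/mol in electronic energy between the separate, relaxed molecules of the two sides at ωB97X-D/def2-SVP//B3LYP-D3(BJ)/def2-SVP in the gas phase. After it stands a reaction energy that comes to 17.9 kcal/mol in electronic energy between the separate, relaxed molecules of the two sides at ωB97X-D/6-311+G(d,p)//B3LYP-D3(BJ)/def2-SVP in the gas phase. The sequence ends with a reaction energy that comes to 16.0 kcal/mol in electronic energy between the separate, relaxed molecules of the two sides at ωB97M-V/def2-TZVP//B3LYP-D3(BJ)/def2-SVP in the gas phase.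

What remains is the shift of the barrier against the geometry's own level, taken in that sequence once more. First, in electronic energy in the gas phase, the change from B3LYP-D3(BJ)/def2-SVP to M06-2X/6-31G(d)//B3LYP-D3(BJ)/def2-SVP moves the barrier, counted from the reactant at its lowest located minimum, by 0.4 kcal/mol: the two values count as about the same. Then, in electronic energy in the gas phase, the change from B3LYP-D3(BJ)/def2-SVP to M06-2X/def2-TZVP//B3LYP-D3(BJ)/def2-SVP lowers the barrier, counted from the reactant at its lowest located minimum, by 2.2 kcal/mol. Next, in electronic energy in the gas phase, the change from B3LYP-D3(BJ)/def2-SVP to ωB97X-D/def2-SVP//B3LYP-D3(BJ)/def2-SVP raises the barrier, counted from the reactant at its lowest located minimum, by 3.2 kcal/mol. After that, in electronic energy in the gas phase, the change from B3LYP-D3(BJ)/def2-SVP to ωB97X-D/6-311+G(d,p)//B3LYP-D3(BJ)/def2-SVP lowers the barrier, counted from the reactant at its lowest located minimum, by 1.7 kcal/mol. Finally, in electronic energy in the gas phase, the change from B3LYP-D3(BJ)/def2-SVP to ωB97M-V/def2-TZVP//B3LYP-D3(BJ)/def2-SVP lowers the barrier, counted from the reactant at its lowest located minimum, by 3.5 kcal/mol.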